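Four paths start from the same two molecules, the dipole `CC/[CH:1]=[N+:6](/C)[O-:3]` and the alkene `C/[CH:5]=[CH:2]\C(F)(F)F`. In the dipole, C1 carries an ethyl group and is doubly bonded to N6; N6 carries a methyl group, a formal positive charge and O3, which has the formal negative charge. In the alkene, C5 bears a methyl group and C2 bears the trifluoromethyl group. Each path joins C1 and O3 to the two alkene carbons, and N6 ends up in a five-membered ring. On every path, C1-N6 and C2-C5 drop to single bonds.

One difference is which end of the dipole meets which carbon. Along `CC/[CH:1]=[N+:6](/C)[O-:3].C/[CH:5]=[CH:2]\C(F)(F)F>>CC[C@H:1]1[N:6](C)[O:3][C@@H:5](C)[C@H:2]1C(F)(F)F`, C1-C2 and O3-C5 form, and the methyl-bearing carbon comes to stand at oxygen. Along `CC/[CH:1]=[N+:6](/C)[O-:3].C/[CH:5]=[CH:2]\C(F)(F)F>>CC[C@H:1]1[N:6](C)[O:3][C@@H:2](C(F)(F)F)[C@H:5]1C`, C1-C5 and O3-C2 form, and the methyl-bearing carbon comes to stand at carbon. The other difference goes by name: each of these two connections exists as an exo and as an endo path, with the methyl group on the alkene as the reference group. The products `CC[C@@H:1]1[C@H:2](C(F)(F)F)[C@H:5](C)[O:3][N:6]1C` and `CC[C@H:1]1[C@H:2](C(F)(F)F)[C@H:5](C)[O:3][N:6]1C` of the exo and endo paths at oxygen differ as drawn in the configuration at C1, and `CC[C@@H]1[C@H](C)[C@H](C(F)(F)F)ON1C` and `CC[C@H]1[C@H](C)[C@H](C(F)(F)F)ON1C` of the paths at carbon differ in the same way.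

How far have the new bonds come at each transition state? How high is each barrier? How evenly do the two new bonds of a path form?

At every transition state the reacting atoms form a ring of five atoms. The bond orders are of Wiberg's kind, in the IAO basis and the charges are IAO charges, at B3LYP-D3(BJ)/def2-SVP. Take the paths at oxygen. The two forming bonds have made 38% of their change in bond order on average at the transition state of the exo methyl-bearing carbon at oxygen path. For the endo path of this pair, the two forming bonds have made 39% of their change in bond order on average at the transition state of the endo methyl-bearing carbon at oxygen path. Now the paths at carbon. The two forming bonds have made 39% of their change in bond order on average at the transition state of the exo methyl-bearing carbon at carbon path. For the endo path of this pair, the two forming bonds have made 40% of their change in bond order on average at the transition state of the endo methyl-bearing carbon at carbon path.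

The barriers come next, all from one common zero. The setting, unless another is named: electronic energy, ωB97M-V/def2-TZVP//B3LYP-D3(BJ)/def2-SVP, the gas phase, with a barrier measured from the separated molecules. The calculation places the paths in rising order of the barrier in electronic energy above the separated molecules at ωB97M-V/def2-TZVP//B3LYP-D3(BJ)/def2-SVP in the gas phase: the endo methyl-bearing carbon at oxygen path, 10.9 kcal/mol; the exo methyl-bearing carbon at oxygen path, 12.0 kcal/mol; the endo methyl-bearing carbon at carbon path, 14.9 kcal/mol, and the exo methyl-bearing carbon at carbon path, 15.2 kcal/mol, about the same. The endo methyl-bearing carbon at oxygen path is favoured over the exo methyl-bearing carbon at oxygen path, of the paths computed, and the barrier in electronic energy above the separated molecules at ωB97M-V/def2-TZVP//B3LYP-D3(BJ)/def2-SVP in the gas phase of the exo methyl-bearing carbon at oxygen path lies 1.1 kcal/mol above that of the endo methyl-bearing carbon at oxygen path. Within the endo pair, the barrier in electronic energy above the separated molecules at ωB97M-V/def2-TZVP//B3LYP-D3(BJ)/def2-SVP in the gas phase of the endo methyl-bearing carbon at carbon path lies 4.0 kcal/mol above that of the endo methyl-bearing carbon at oxygen path. The series spans a range of 4.3 kcal/mol between the lowest and the highest value of the barrier in electronic energy above the separated molecules at ωB97M-V/def2-TZVP//B3LYP-D3(BJ)/def2-SVP in the gas phase in the series.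

How do the four transition states compare? On the evenness of bond formation, in rising order of the synchronicity at the transition state: the endo methyl-bearing carbon at carbon path, 0.87, and the exo methyl-bearing carbon at carbon path, 0.91, about the same; the endo methyl-bearing carbon at oxygen path, 0.97, and the exo methyl-bearing carbon at oxygen path, 0.97, about the same. In detail, O3-C5 and C1-C2 are about equally far along at the transition state of the exo methyl-bearing carbon at oxygen path, and at the transition state of the endo methyl-bearing carbon at oxygen path, O3-C5 and C1-C2 are about equally far along. Where on its path does each transition state stand? The transition state of the endo methyl-bearing carbon at oxygen path is early, and the transition state of the exo methyl-bearing carbon at oxygen path is early. The transition state of the exo methyl-bearing carbon at carbon path is early, and the transition state of the endo methyl-bearing carbon at carbon path is central.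

Next come the charges on the alkene carbons. The calculation has C2 with a charge of -0.27 e at the transition state of the endo methyl-bearing carbon at oxygen path beside C5 with a charge of -0.03 e. At the other connection stand C2 with a charge of -0.16 e at the transition state of the exo methyl-bearing carbon at carbon path beside C5 with a charge of -0.15 e.

The reaction energies remain. In rising order of the reaction energy in electronic energy between the separate, relaxed molecules of the two sides at ωB97M-V/def2-TZVP//B3LYP-D3(BJ)/def2-SVP in the gas phase: the endo methyl-bearing carbon at oxygen path, -36.4 kcal/mol; the exo methyl-bearing carbon at oxygen path, -33.3 kcal/mol; the endo methyl-bearing carbon at carbon path, -31.3 kcal/mol, and the exo methyl-bearing carbon at carbon path, -31.0 kcal/mol, about the same. Does the reaction energy go along with the barrier here? Among the four paths, in every pair that differs in both, the lower barrier in electronic energy above the separated molecules at ωB97M-V/def2-TZVP//B3LYP-D3(BJ)/def2-SVP in the gas phase goes with the lower reaction energy between the separate, relaxed molecules of the two sides.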